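Both reactions use the same partner, `C/[N:2]=[CH:5]/C1OCCO1`, and both join it to a diene with the same carbon skeleton, closing a six-membered ring that holds N2 and C5 of the partner. The fluoro reaction runs `F[C:8]([CH:6]=[CH2:9])=[CH2:4].C/[N:2]=[CH:5]/C1OCCO1>>C[N:2]1[CH2:4][C:8](F)=[CH:6][CH2:9][C@@H:5]1C1OCCO1`. Its chloro counterpart starts from the diene `[CH2:9]=[CH:6][C:8](=[CH2:4])Cl`. In each, two bonds form: C9-C5 and C4-N2. C5-N2 drops to a single bond, C9-C6 and C8-C4 drop to single bonds, and C6-C8 rises to a double bond.

One thing differs: the group on C8, fluoro in one reaction and chloro in the other. C8 takes part in neither new bond, but it sits right next to C4, the end of the diene that bonds to N2. C9, the other end, lies two bonds away, across C6.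

What does the swap do to the barrier? Does the new bond beside the group, C4-N2, look different between the two, or is it the distant C9-C5? What happens to the charge on C4? Where does each reaction end?

Unless something else is named, an energy here is an electronic energy at ωB97M-V/def2-TZVP on geometries from B3LYP-D3(BJ)/def2-SVP in the gas phase and a barrier is counted from the separated molecules. Each member's transition state is the endo one; the exo paths are not compared here. On the swap itself, going from the chloro member to the fluoro member raises the barrier in electronic energy above the separated molecules at ωB97M-V/def2-TZVP//B3LYP-D3(BJ)/def2-SVP in the gas phase by 2.3 kcal/mol, from 25.5 kcal/mol to 27.8 kcal/mol.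

Now the two transition states, bond by bond. The charges are IAO charges and the bond orders are of Wiberg's kind, in the IAO basis, at B3LYP-D3(BJ)/def2-SVP. Start with C4-N2, the bond beside the group, and with the reacting atoms around it: the two members are about the same in the C4-N2 distance, the charge on C9, the charge on C5 and the charge on N2, all at the transition state. That leaves C9-C5, at the other end of the diene. The optimised structures have C9-C5 at 2.15 Å at the transition state of the chloro member, against C9-C5 at 2.12 Å at the transition state of the fluoro member.

How evenly do the two bonds form in the chloro member? At the transition state of the chloro member, C9-C5 and C4-N2 are about equally far along. And where do these structures stand on the path? The transition state is early in both members.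

Next comes C4 itself, the carbon that bonds to N2 and sits beside the group. The charge on C4 at the transition state of the chloro member, -0.21 e, is more positive than that at the transition state of the fluoro member, -0.24 e.

Where does each reaction end? The reaction energy in electronic energy between the separate, relaxed molecules of the two sides at ωB97M-V/def2-TZVP//B3LYP-D3(BJ)/def2-SVP in the gas phase for the chloro member, -36.9 kcal/mol, is lower than that for the fluoro member, -34.8 kcal/mol.

Finally, the barrier in electronic energy above the separated molecules at B3LYP-D3(BJ)/def2-SVP in the gas phase for the fluoro member, 19.6 kcal/mol, is higher than that for the chloro member, 17.5 kcal/mol.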